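Which bonds have to be made and which broken in `N(/C(N)=N/[H])c1ncc(cc1/[CH:9]=[CH:1]/C(N1CCOCC1)=O)Cl.C1[CH:7]=[CH:8][CH:5]=[CH:4]1>>C1COCCN1C(=O)[C@@H:1]1[C@@H:9](c2c(N/C(=N/[H])N)ncc(c2)Cl)[C@@H:7]2[CH:8]=[CH:5][C@H:4]1C2`? The new bonds are C9-C7 and C1-C4. Nothing is severed outright. C9-C1 becomes a single bond, C7-C8 drops to a single bond and C5-C4 drops to a single bond, while C8-C5 rises to a double bond. As drawn, the step is a Diels-Alder reaction.

What sits on the reacting atoms? In the substrate, C9 carries a pyridine ring bearing a chlorine and a guanidine group, and C1 carries the carbonyl carbon of a morpholine amide. Each of these two alkene carbons also bears one hydrogen. The cyclopentadiene is a five-membered ring. Its C4 and C7 are both bonded to the ring's methylene carbon, and in the product that carbon bridges them.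

C9 and C1 bear different groups, so a sceptic wants three things settled before saying anything about this step. Do the new bonds have equal length at the transition state? Does one partner give electrons to the other? What is the barrier? Both energies and geometries were obtained with OrbMol v2, a neural network potential. The potential stands in for ωB97M-V with def2-TZVPD. Geometries and energies both carry a correction from a small network trained on similar steps at the potential's target DFT level.

Take the lengths. C1-C4 at the saddle point, 2.23 Å, is longer than C9-C7, 2.17 Å. What do the same bonds measure once made? Set beside those figures stand C9-C7 measuring 1.58 Å at the product end and C1-C4 measuring 1.57 Å at the product end of the path.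

A length says nothing directly about how much bonding two atoms share, and that has to be asked separately. Here, charges and Wiberg bond orders stem from GFN2-xTB. The new bonds show a C9-C7 bond order of 0.34 in the transition state and a C1-C4 bond order of 0.31.

How do the drawn double bonds stand in that same structure? The alkene part has a C9-C1 bond order of 1.43. The ring part has a C7-C8 bond order of 1.45, a C8-C5 bond order of 1.41 and a C5-C4 bond order of 1.46.

Which partner gives electrons? The cyclopentadiene has given up electron density at the saddle point, and the substrate has taken up electron density at the transition state.

What remains is the energy, and the sceptic asks what kind of energy it is before accepting a figure. For the height, numbers mean gas-phase electronic energy, counted from the separated molecules.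

How high, then, is the step? The calculation gives an activation barrier of 12.2 kcal/mol. And the balance between the two sides? The step comes with a -26.5 kcal/mol reaction energy, between the separate, relaxed molecules of the two sides. One initial conformer lies behind the barrier. The carbonyl group on the alkene lies under the diene (endo), and the other approach is not told here.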